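The groups beside the turning bond are where I begin with any compound, and I begin here with case A, `c1cc2cc[cH:5][c:7]([c:2]2[cH:3]c1)-[c:6]1[n:1](c(=O)c(C#N)c(-c2ccccc2)[n:4]1)CC(O)=O`. Of the four atoms beside the axis of case A, N1 bears a methylene carbon, N4 is bare, C2 belongs to a fused ring and C5 bears a hydrogen. The bond C7-C6 joins a naphthalene unit to a ring holding N1 and N4, and that ring also carries a lactam carbonyl, a nitrile and a phenyl group, while the methylene on N1 ends in a carboxylic acid.

Next comes case B, `c1(F)c[c:9]([c:10]([cH:15]c1)-[c:13]1[n:12]c(SCC)nc(Cl)[c:8]1[C:14]#N)F`. Next to the axis of case B, C9 bears a fluorine, C15 bears a hydrogen, C8 bears a cyano group and N12 is bare. Here C13-C10 joins a pyrimidine, which also carries a chlorine and an ethylthio group, to a benzene ring with another fluorine further round.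

Last comes case C, `[c:22]1(-[c:18]2[c:17](c3c([s:20]2)cccc3)CC(F)(F)F)[cH:16]ccc[c:19]1[C:21]#N`. Around C22-C18 of case C, C17 bears a methylene carbon, S20 is bare, C19 bears a cyano group and C16 bears a hydrogen. The bond C22-C18 joins a benzene ring to a benzothiophene, with S20 in its ring of sulfur and carbon atoms, and the methylene on C17 ends in a trifluoromethyl group.

The molecules differ in more than the groups next to the axis. Even so, all of them can be walked through the same motion. Each shows the passage of two linked aromatic rings through a common plane. Each ring has to carry its neighbours past the neighbours on the other ring. The source of both geometries and energies is a neural network potential named OrbMol v2. How do the barriers rank?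

Start with the edges that meet in case A. At the saddle point C2 of case A faces N4 and C5 faces N1. At the transition state the angle between the two ring planes of case A comes to 2°; it is about 85° in the form it leaves and about 70° in the form it reaches. On the edge where C2 of case A faces N4, the closest contact at the transition state is H3···N4 at 2.07 Å.

Now do the same bookkeeping on the pyrimidine and its fluorinated partner. In the flat form of case B C8 lines up with C15, and N12 with C9. At the saddle point the twist of one ring against the other of case B comes to 0°; it is about 50° in the form it leaves and about 50° in the form it reaches. Where C8 of case B passes C15, the nearest approach is C14···H15 at 2.17 Å.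

The benzothiophene compound gets the same walk. In the flat form of case C C19 lines up with S20, and C16 with C17. The angle between the two ring planes of case C is about 65° in the form it leaves, 4° in the transition structure and about 75° in the form it reaches. Where C19 of case C passes S20, C21···S20 closes to 2.81 Å in the transition structure.

The potential approximates ωB97M-V/def2-TZVPD. With those geometries in hand, the energies come next. Counting starts at the first minimum, in gas-phase electronic energy. The calculation shows a climb of 17.4 kcal/mol to the saddle point for case A and a barrier of 5.2 kcal/mol for case B. It also places a saddle point 11.4 kcal/mol above the start for case C. One starting conformer of each molecule was followed.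

Now look at where each turn finishes. The end of case A lies at 0.9 kcal/mol against the start, which counts as level. The end of case B lies at 0.2 kcal/mol against the start, which counts as level. The end of case C lies 1.5 kcal/mol above the start. A single way over the top was located for each molecule, and others may exist.

Set side by side, the barriers answer the question I asked above. From the lowest barrier to the highest the order is case B, case C, case A.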